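Start with what must be made: in `[CH2:1]=[S+:4][O-:9].C[C:5]#[C:3]c1ncco1>>C[C:5]1=[C:3](c2ncco2)[O:9][S:4][CH2:1]1` you need two new bonds, C1-C5 and O9-C3, and the drawing shows none broken outright. As drawn, from left to right, this step is a 1,3-dipolar cycloaddition of a sulfine (a thiocarbonyl oxide) to an alkyne.

What else changes on paper between the two sides? Look at the drawn bonds with me. C1-S4, drawn double, drops to a single bond. C5-C3, a triple bond in the alkyne, is a double bond in the product. Now walk round the new ring: C1, S4, O9, C3, C5, and you are back at C1, five atoms in all. The methyl group stays on C5, the oxazole ring on C3. At the saddle point, the reacting atoms form a ring of five atoms.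

That saddle point and the minima on both sides were optimised at B3LYP-D3(BJ)/def2-SVP, and every other level here is a single point on those geometries. So two questions are open. How high is the barrier, and how far does its number differ from level to level?

The level is B3LYP-D3(BJ)/def2-SVP in the gas phase and the energies are given in electronic energy, unless something else is named; a barrier is counted from the complex of the two partners. You begin with an 18.7 kcal/mol barrier in electronic energy above the complex of the two partners at B3LYP-D3(BJ)/def2-SVP in the gas phase. What of the other two levels? The first single point yields a 19.1 kcal/mol barrier in electronic energy above the complex of the two partners at B3LYP/6-31G(d)//B3LYP-D3(BJ)/def2-SVP in the gas phase. The second yields a 20.8 kcal/mol barrier in electronic energy above the complex of the two partners at PBE0-D3(BJ)/def2-TZVP//B3LYP-D3(BJ)/def2-SVP in the gas phase.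

Now look at the whole step, end to end. You start again from the optimised level, with a reaction energy in electronic energy between the minima at the two ends of the path at B3LYP-D3(BJ)/def2-SVP in the gas phase that comes to -57.6 kcal/mol. The first single point brings a reaction energy in electronic energy between the minima at the two ends of the path at B3LYP/6-31G(d)//B3LYP-D3(BJ)/def2-SVP in the gas phase that comes to -55.6 kcal/mol. The second brings a reaction energy in electronic energy between the minima at the two ends of the path at PBE0-D3(BJ)/def2-TZVP//B3LYP-D3(BJ)/def2-SVP in the gas phase that comes to -50.6 kcal/mol.

Back to the barrier, then, and to the same order of levels: what separates each single point from the geometry's own level? Going from B3LYP-D3(BJ)/def2-SVP to B3LYP/6-31G(d)//B3LYP-D3(BJ)/def2-SVP, in electronic energy in the gas phase, moves the barrier, counted from the complex of the two partners, by 0.4 kcal/mol, which counts as about the same. Next, going from B3LYP-D3(BJ)/def2-SVP to PBE0-D3(BJ)/def2-TZVP//B3LYP-D3(BJ)/def2-SVP, in electronic energy in the gas phase, raises the barrier, counted from the complex of the two partners, by 2.2 kcal/mol. Outside that comparison, ωB97M-V/def2-TZVP, which benchmarks usually find more accurate, gives this step a barrier of 27.7 kcal/mol and a reaction energy of -47.5 kcal/mol on the same geometries.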